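The reactant `C[CH:3]([OH:8])[CH2:2]C[CH:6]=[O:4]` carries two oxygen functions at opposite ends of a short carbon chain. C3 bears a methyl group, the hydroxyl oxygen O8 with its hydrogen H8, and the methylene carbon C2. One further methylene group separates C2 from the aldehyde carbon C6, which is doubly bonded to O4. With labels the step is written `C[CH:3]([OH:8])[CH2:2]C[CH:6]=[O:4]>>C1[CH:6]([OH:4])[CH2:2]1.C[CH:3]=[O:8]`. The products are the three-membered ring alcohol `[OH:4][CH:6]1C[CH2:2]1` and the aldehyde `C[CH:3]=[O:8]`. Read off the drawings, C6-C2 forms and closes the small ring, O4-H8 forms, C2-C3 breaks, and O8-H8 breaks. C3-O8 rises to a double bond, and C6-O4 drops to a single bond. At the transition state the reacting atoms form a ring of six atoms.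

What would one expect from these structures alone? The forecaster reasoned that the carbon-carbon bond to be cleaved is strong and unactivated, and that its replacement arises inside a small ring. It reasoned that the only help comes from the hydroxyl hydrogen acting on the carbonyl group at C6 and from the nascent carbonyl group at C3, so the barrier should be high. The forecaster thought the step would cost energy overall, and it expected this to place the transition state late. The forecaster judged the hydrogen transfer to be the cheapest and most flexible part of the motion, so O4-H8 should change before C2-C3. The forecaster pictured no intermediate, and it expected a single stage.

Two conventions are needed before the path can be followed. For the energies, the level is B3LYP-D3(BJ)/def2-SVP in the gas phase and the energies are given in electronic energy, unless something else is named; a barrier is counted from the minimum at the reactant end of the path. For the bonds, bond orders are Wiberg bond orders in the IAO basis.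

The path is taken from the reactant end. The things to look at on the ascent are the separation between the two carbons that will close the ring and the position of H8 between its two oxygens: 25% into the stretch of the path in which the bonds change, the electronic energy at B3LYP-D3(BJ)/def2-SVP in the gas phase stands at 46.9 kcal/mol above the minimum at the reactant end of the path; C6-C2 is 2.07 Å long (bond order 0.17), O4-H8 is 1.56 Å long (0.14), C2-C3 is 1.95 Å long (0.78), O8-H8 is 0.98 Å long (0.73).

Next comes the top of the profile. The calculation gives a 61.4 kcal/mol barrier in electronic energy above the minimum at the reactant end of the path at B3LYP-D3(BJ)/def2-SVP in the gas phase. A single-point energy on the same geometry yields a 63.7 kcal/mol barrier in electronic energy above the minimum at the reactant end of the path at ωB97M-V/def2-TZVP//B3LYP-D3(BJ)/def2-SVP in the gas phase. On the height, the blind forecast of 60.0 kcal/mol for the barrier in electronic energy above the minimum at the reactant end of the path at B3LYP-D3(BJ)/def2-SVP in the gas phase lies 1.4 kcal/mol under the calculated value and counts as a hit.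

Where on the path does this maximum lie? The transition state comes at 53% of the stretch of the path in which the bonds change. The blind forecast that the transition state would be late does not hold: judged by how far the bond changes have come, the transition state is central.

On the product side the same four bonds are worth inspecting again, now with attention to which oxygen carries H8 and to the distance between C2 and C3: 76% into the stretch of the path in which the bonds change, the electronic energy at B3LYP-D3(BJ)/def2-SVP in the gas phase stands at 50.4 kcal/mol above the minimum at the reactant end of the path; C6-C2 is 1.69 Å long (bond order 0.78), O4-H8 is 0.99 Å long (0.70), C2-C3 is 2.30 Å long (0.15), O8-H8 is 1.51 Å long (0.16).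

There remains the question of how the bond changes are distributed along the path. For the ring closure and the release of the hydrogen, along the path C6-C2 and O8-H8 change together. Regarding the number of stages, the blind forecast that the path would run in one stage holds: along the path the bonds change in one stage. As to the sequence of hydrogen arrival and carbon-carbon cleavage, the forecast that O4-H8 would change before C2-C3 along the path stays open: the calculation does not settle it.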